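Which bonds change when these two molecules close a ring, and how far does the barrier differ from one calculation to the next?

Take the bonds to be made and broken by their labels, reading them off the reaction as drawn: `C[N-:2][N+:5]#[C:4]C(F)(F)F.FC(F)(F)[C:1]#[CH:6]>>C[n:2]1[n:5][c:4](C(F)(F)F)[c:1](C(F)(F)F)[cH:6]1`. Two bonds form, C4-C1 and N2-C6, and no bond breaks outright. Three further bonds change their order: N5-N2, C4-N5 and C1-C6.

Look at the first partner, `C[N-:2][N+:5]#[C:4]C(F)(F)F`. It is an open chain: a methyl group on N2, then N5, then C4, with a trifluoromethyl group on C4. N2 carries the formal negative charge and N5 the formal positive charge, and N5 is joined to C4 by a triple bond. The two ends of the reacting chain are N2 and C4, with N5 between them.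

The second partner, `FC(F)(F)[C:1]#[CH:6]`, has one triple bond, C1-C6. C1 bears a trifluoromethyl group and C6 bears the hydrogen.

Now join the ends: C4 meets C1, and N2 meets C6, in the same step. In the product, `C[n:2]1[n:5][c:4](C(F)(F)F)[c:1](C(F)(F)F)[cH:6]1`, the two carbons that carry trifluoromethyl groups stand side by side, and the carbon with the hydrogen stands next to the nitrogen with the methyl group. The ring runs N2, N5, C4, C1, C6 and back to N2, which makes five ring atoms, and the formal charges of the first partner are gone from the drawing. C4-N5 and C1-C6 are triple bonds in the partners, and neither is triple in the product. Nothing leaves: the product holds every atom of both partners, with the methyl group still on N2 and each trifluoromethyl group still on its own carbon.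

At the transition state the calculation has the reacting atoms in a ring of five atoms. How high is the pass into that ring?

Each number in a solvent rests on single points at the gas-phase geometries, in electronic energy at B3LYP-D3(BJ)/def2-SVP, and is set against the gas phase; the barrier is counted from the complex of the two partners; up to 0.5 kcal/mol counts as about the same. The calculation finds a barrier of 5.7 kcal/mol in the gas phase. For acetonitrile, the conductor-like model leaves the barrier unchanged to the tenth of a kcal/mol; SMD leaves it unchanged to the tenth of a kcal/mol: both count as about the same as in the gas phase. For toluene, the conductor-like model leaves the barrier unchanged to the tenth of a kcal/mol; SMD raises it by 0.1 kcal/mol: both count as about the same as in the gas phase. Acetonitrile and toluene leave the barrier about where the other does, 0.0 kcal/mol apart, both in the conductor-like model. The charges are IAO charges. The labelled atoms are N2 and N5 of the nitrogen pair, C4 at the other end of that chain, and C1 and C6 of the carbon-carbon triple bond; at them C4-C1 and N2-C6 form, and N5-N2, C4-N5 and C1-C6 change their order. At the transition state the labelled atoms bear 0.11 e less charge, signs aside, than at the reactant end of the path. Take 100 steps computed alike whose labelled atoms bear over 0.10 e less charge, signs aside, at the transition state: acetonitrile in the conductor-like model lowers the barrier in 31 of them, leaves it about the same in 35 and raises it in 34; this step is among the 35 with about the same barrier; in SMD acetonitrile leaves this step's barrier about the same.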